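The forecaster could see the two drawn reactants, the product, the list of bonds that change and the endo label of the step; it could see no energy, no length and no bond order. Partner A is `Cl[C:2]1=[CH:7][CH:8]=[CH:6]C1`, which bears C2, C6, C7 and C8, and partner B is `C[CH:3]=[O:5]`, which bears C3 and O5. Partner A is a five-membered carbocycle with two conjugated double bonds and a chlorine atom on C2. Partner B carries a methyl group on the carbonyl carbon C3. In the product, written `C[C@H:3]1[C@@H:6]2C[C@@:2](Cl)([CH:7]=[CH:8]2)[O:5]1`, C6-C3 forms and C2-O5 forms, so a bicyclic ether results in which C2 bears both the chlorine atom and the ring oxygen. The reacting atoms C2, C7, C8, C6, C3 and O5 make up a ring of six atoms at the saddle point.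

The forecaster reasoned that a carbonyl group is a poor partner for an uncatalysed cycloaddition, so that the two new bonds would close in a single event but unevenly. It thought of C3 as the electrophilic end of the carbonyl group, and it thought of C6 as the nucleophilic end of the four-carbon unit. The carbon-carbon contact was therefore expected to be the tighter one at the saddle point. The forecaster argued that the chlorine atom pulls density from C2 yet could also support positive character there, and it expected the oxygen contact to be the longer of the two. For the barrier, the forecaster assumed that joining two molecules into one would add an entropy cost to the electronic climb. The forecaster judged that its two distances would place the saddle point about midway between the two ends of the path.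

The geometry comes before the energies. The optimised saddle point has C6-C3 at 1.94 Å at the transition state, against C6-C3 at 1.57 Å at the product end of the path. On this carbon-carbon contact, the blind forecast of 2.05 Å for C6-C3 at the transition state is 0.11 Å longer than the calculated value and counts as a hit. The oxygen contact is found with C2-O5 at 2.08 Å, and the finished ether bond has C2-O5 at 1.44 Å at the product end of the path. The blind forecast of 2.45 Å for C2-O5 at the transition state is 0.37 Å longer than the calculated value.

How far has each bond come by then? In what follows, by bond order is meant the Wiberg bond order in the IAO basis, by charge the IAO charge, at B3LYP-D3(BJ)/def2-SVP. For the carbon-carbon bond, C6-C3 has made 55% of its change in bond order at the transition state, and for the carbon-oxygen bond, C2-O5 has made 34% of its change in bond order. In the calculation, the two forming bonds have made 44% of their change in bond order on average. As to the place of the saddle point on the path, the blind forecast that the transition state would be central holds: the saddle point is central. Electrons move between the two molecules as well: partner A has given up 0.25 e of charge at the transition state.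

What remains is the height of the climb. As a convention, energies are given in free energy (low modes after Grimme, 1 atm) at ωB97M-V/def2-TZVP//B3LYP-D3(BJ)/def2-SVP in the gas phase, unless something else is named, and a barrier is counted from the separated molecules. The electronic part can be split between the two molecules: the 22.4 kcal/mol of electronic energy to distort partner A, the 16.4 kcal/mol of electronic energy to distort partner B and the electronic interaction energy of -21.1 kcal/mol between them add up to the barrier of 17.7 kcal/mol in electronic energy above the separated molecules at B3LYP-D3(BJ)/def2-SVP in the gas phase. With thermal terms included, the same geometry carries a 33.4 kcal/mol barrier in free energy (low modes after Grimme, 1 atm) above the separated molecules at B3LYP-D3(BJ)/def2-SVP in the gas phase. The reference treatment yields a 36.7 kcal/mol barrier in free energy (low modes after Grimme, 1 atm) above the separated molecules at ωB97M-V/def2-TZVP//B3LYP-D3(BJ)/def2-SVP in the gas phase. The blind forecast of 35.0 kcal/mol for the barrier in free energy (low modes after Grimme, 1 atm) above the separated molecules at ωB97M-V/def2-TZVP//B3LYP-D3(BJ)/def2-SVP in the gas phase lies 1.7 kcal/mol under the calculated value and counts as a hit.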